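Student: How do I take apart a ring opening like this one and say how high its barrier is and what kind of transition state it has?

Here is the problem. Take the reaction `OCC[CH:6]1[CH2:4][O:1][CH2:9]1>>[O:1]=[CH2:4].OCC[CH:6]=[CH2:9]`. What is the barrier above the reactant, and is the transition state early, central or late? The answer is wanted in the following convention. The saddle point and the energies at B97-D3/def2-mSVP are those of the data set of Grambow, Pattanaik and Green: electronic energies in the gas phase, each side as the set optimised it, the molecules of a side together as one complex. The set checked that the motion of the imaginary mode fits the bonds that change and reports no path followed down from the saddle point. Bond orders (Wiberg, IAO basis) and IAO charges are ours, at B3LYP-D3(BJ)/def2-SVP on the set's geometries, as is any energy named at that level.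

Read the structures before anything else. The reactant `OCC[CH:6]1[CH2:4][O:1][CH2:9]1` holds a ring of four atoms, O1, C4, C6 and C9, and C6 carries the hydroxyethyl chain. On the product side stand `[O:1]=[CH2:4]` and `OCC[CH:6]=[CH2:9]`. C4 stays with O1, and C6 stays with C9. So C6-C4 breaks and O1-C9 breaks, while C4-O1 rises to a double bond and C6-C9 rises to a double bond. The chain and its hydroxyl group are drawn alike on both sides.

What shape has the saddle point? The four reacting atoms form a ring of four atoms there, and the vibrational analysis shows a single imaginary frequency of 1047i cm-1.

How stretched are the two breaking bonds? In the reactant the optimised structure has C6-C4 measuring 1.55 Å in the reactant and O1-C9 measuring 1.46 Å. The saddle point shows lengths of 1.91 Å for C6-C4 and 2.15 Å for O1-C9 at the transition state.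

How much bonding remains in each? On the bond orders: the bond order of C6-C4 at the transition state, 0.51, is larger than that of O1-C9, 0.36. For the shares of change, the two breaking bonds have made 56% of their change in bond order on average at the transition state. On the kind of transition state: this is a central transition state.

How high is the climb? The calculation gives a barrier above the reactant that comes to 59.3 kcal/mol. For the balance between the two sides it finds a 5.8 kcal/mol reaction energy. The way back has a reverse barrier above the products' complex that comes to 53.4 kcal/mol.

In short: a barrier of 59.3 kcal/mol above the reactant at B97-D3/def2-mSVP; a central transition state.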